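`c1ccc([C:1]2=[N:8][C@H:3](C3CC3)[CH2:6]2)cc1>>c1ccc([C:1](/[N:8]=[CH:3]\C2CC2)=[CH2:6])cc1`

`c1ccc([C:1]2=[N:8][C@@H:3](c3ncco3)[CH2:6]2)cc1>>c1ccc([C:1](/[N:8]=[CH:3]\c2ncco2)=[CH2:6])cc1`

Read from left to right, both reactions drawn here are of one class: each is a four-electron ring opening of a 1-azetine.

The single change: the group on C3, a cyclopropyl ring in the cyclopropyl member, an oxazol-2-yl ring in the oxazol-2-yl member. The cyclopropyl group is a saturated ring of three carbons, joined through one of them. The oxazol-2-yl group is a five-membered ring with one oxygen and one nitrogen, joined through the carbon between those two. Each starting molecule has a four-membered ring of three carbons and one nitrogen. Going round it: C1 carries a phenyl group and is double-bonded to N8; N8 is joined to C3; C3 carries a hydrogen and the varied group; C6 is a methylene that closes the ring back to C1. Reading left to right, one bond breaks, C6-C3, and none forms. C1-N8 drops to a single bond. N8-C3 rises to a double bond. C6-C1 rises to a double bond. Note for later: the varied group sits directly on a reacting atom, C3, one end of the breaking bond. The phenyl group stays on C1 throughout. Each product is an open chain: a methylene end, C6, double-bonded to C1, which holds the phenyl; then N8, double-bonded to C3, which holds its hydrogen and the varied group.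

For either member a barrier is the height above the reactant at its lowest located minimum; both levels use one set of geometries, optimised at B3LYP-D3(BJ)/def2-SVP; no lower barrier is named where the two lie within 1.0 kcal/mol; the numbers compared are electronic energies in the gas phase.

At B3LYP-D3(BJ)/def2-SVP the barrier is 36.6 kcal/mol for the cyclopropyl member and 33.8 kcal/mol for the oxazol-2-yl member: the oxazol-2-yl member has the lower barrier, by 2.8 kcal/mol.

The cyclopropyl member's barrier stands at 35.4 kcal/mol and the oxazol-2-yl member's at 32.8 kcal/mol at B3LYP-D3(BJ)/def2-TZVP: the oxazol-2-yl member has the lower barrier, by 2.6 kcal/mol.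

The barriers move by -1.2 kcal/mol for the cyclopropyl member and by -1.0 kcal/mol for the oxazol-2-yl member between B3LYP-D3(BJ)/def2-SVP and B3LYP-D3(BJ)/def2-TZVP; the gap between the two, counted as the oxazol-2-yl member's barrier less the cyclopropyl member's, changes from -2.8 kcal/mol to -2.6 kcal/mol, by 0.2 kcal/mol.

Over 399 counted pairs, made of 336 reactions of this class, a gap moves by 0.3 kcal/mol in the median where a barrier moves by 1.3 kcal/mol (sizes alone), and by 1.0 kcal/mol or less in eight pairs of ten; among the 266 pairs with a called gap at B3LYP-D3(BJ)/def2-SVP the order is the same at B3LYP-D3(BJ)/def2-TZVP for 243, the other way round for none and too close to call for 23; this pair is among those counted.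

For a further pair of this class, take the gap at B3LYP-D3(BJ)/def2-SVP as the estimate of the gap at B3LYP-D3(BJ)/def2-TZVP, usually to within 1.0 kcal/mol; a barrier by itself moves by 1.3 kcal/mol in the median, at least twice as far as a gap (0.3 kcal/mol); the 1.0 kcal/mol comes from the spread of the gaps' moves and says nothing of the error of either level.

The gap of this pair moves by 0.2 kcal/mol, which lies within the 1.0 kcal/mol that covers eight cases of ten; the pair's order holds: the oxazol-2-yl member has the lower barrier at B3LYP-D3(BJ)/def2-SVP and at B3LYP-D3(BJ)/def2-TZVP.

How often such an estimate holds was counted on some computed cases of the class; for further cases it may hold less often.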